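The question is which bonds change in `C[C:3]#[N+:9][O-:4].C[C:8](C)=[N:5]C(F)(F)F>>C[C:3]1=[N:9][O:4][C:8](C)(C)[N:5]1C(F)(F)F` and where the barrier of this step stands among those of its class. A methyl group sits on C3, and the chain C3, N9, O4 of `C[C:3]#[N+:9][O-:4]` carries a formal positive charge on N9 and a formal negative charge on O4. In `C[C:8](C)=[N:5]C(F)(F)F`, two methyl groups sit on C8 and a trifluoromethyl group sits on N5, joined to it through the carbon that bears the three fluorines. As drawn, from left to right, this step is a 1,3-dipolar cycloaddition of a nitrile oxide to an imine. Two bonds form: C3-N5 joins the carbon of the nitrile oxide to the nitrogen of the imine, and O4-C8 joins the oxygen of the nitrile oxide to the carbon of the imine. N5-C8 drops to a single bond, and C3-N9 is drawn triple in `C[C:3]#[N+:9][O-:4]` and double in the product. The product `C[C:3]1=[N:9][O:4][C:8](C)(C)[N:5]1C(F)(F)F` holds a new five-membered ring and carries no formal charge; C3 bears its methyl group, N5 and a double bond to N9, C8 bears two methyl groups, O4 and N5, and N5 also keeps the trifluoromethyl group. On geometries from B3LYP-D3(BJ)/def2-SVP throughout: electronic energies in the gas phase, with barriers from the separated molecules. +3.8 kcal/mol: by so much this step's barrier moves from B3LYP-D3(BJ)/def2-SVP, 5.5 kcal/mol, to ωB97M-V/def2-TZVP, 9.3 kcal/mol. Of its class 72 steps are computed alike: for them that move has a median of +4.3 kcal/mol, and eight of ten lie between +3.4 kcal/mol and +5.4 kcal/mol: this step lies inside that span. The barrier at ωB97M-V/def2-TZVP of a next step computed alike is estimated by its barrier at B3LYP-D3(BJ)/def2-SVP with the class's median added, give or take 1.1 kcal/mol: in the class itself that held for eight of ten or more of the steps. Taken as it is, this step's barrier at B3LYP-D3(BJ)/def2-SVP misses the one at ωB97M-V/def2-TZVP by 3.8 kcal/mol; once the median is added the distance is 0.5 kcal/mol (the sum: 9.8 kcal/mol): within the allowance. This step is one of the 72 steps counted.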